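`C[C:6]#[N+:3][CH2-:7].CS[CH:8]=[CH2:2]`

A methyl group sits on C6 of `C[C:6]#[N+:3][CH2-:7]`, a nitrile ylide in which C6 is triply bonded to N3 and N3 carries the methylene end C7. As drawn, N3 bears a positive formal charge and C7 a negative one. In `CS[CH:8]=[CH2:2]` a sulfur atom with its methyl group sits directly on C8, and C8 is doubly bonded to the terminal methylene carbon C2. The product is drawn as `CS[C@@H:8]1[C:6](C)=[N:3][CH2:7][CH2:2]1`.

Reading the two sides against each other fixes what has to happen. C6 acquires C8 as a new neighbour, and C7 acquires C2: C6-C8 and C7-C2 are the two bonds that form, in the same step. C8-C2 drops to a single bond. No bond is drawn as breaking. The carbon-nitrogen triple bond of the ylide appears in the product as a carbon-nitrogen double bond, and the methyl group stays on C6. The chain of three atoms and the pair of two close a ring of five atoms, running C8, C6, N3, C7, C2 around it. The orientation can be read off as well: the two substituted carbons, C6 with its methyl group and C8 with its sulfur, are ring neighbours in the product, while the two methylene carbons C7 and C2 are bonded to each other. Both formal charges are gone from the product, a neutral cyclic imine. C8 keeps its sulfur group and one hydrogen, and with C6 and C2 as its other two neighbours it is a stereocentre, drawn here as one of two mirror forms.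

How high is the barrier of this step? Energies are electronic, at B3LYP-D3(BJ)/def2-SVP; the barrier is counted from the complex of the two partners; each number in a solvent rests on single points at the gas-phase geometries and is set against the gas phase; 0.5 kcal/mol or less counts as about the same. The calculation finds a barrier of 9.9 kcal/mol in the gas phase. For acetonitrile, the conductor-like model raises the barrier by 0.8 kcal/mol; SMD raises it by 1.0 kcal/mol. For toluene, the conductor-like model raises the barrier by 0.4 kcal/mol; SMD raises it by 0.6 kcal/mol: the first counts as about the same as in the gas phase. In the conductor-like model the barrier comes out about the same in acetonitrile and in toluene: 0.4 kcal/mol apart. By charge is meant the IAO charge. As drawn, the labelled atoms are C6, N3 and C7 of the chain, with the methyl group on C6, and C8 and C2 of the vinyl group, with sulfur on C8; at them the new bonds C6-C8 and C7-C2 form and C8-C2 drops to a single bond. Signs aside, the labelled atoms bear about as much charge at the transition state as at the reactant end of the path. Take 100 steps computed alike whose labelled atoms bear about as much charge, signs aside, at the transition state: acetonitrile in the conductor-like model lowers the barrier in 51 of them, leaves it about the same in 33 and raises it in 16; this step is among the 16 with the higher barrier; in SMD acetonitrile raises this step's barrier.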